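`COc1ccc(/[N:8]=[C:7](\C)[O:2][C:4](C)=O)cc1>>COc1ccc([N:8]([C:7](C)=[O:2])[C:4](C)=O)cc1`

`COC/[N:8]=[C:7](\C)[O:2][C:4](C)=O>>COC[N:8]([C:7](C)=[O:2])[C:4](C)=O`

Read from left to right, both reactions drawn here are of one class: each is a Mumm rearrangement.

The two reactants differ in one group, the substituent on N8: a 4-methoxyphenyl group in the 4-methoxyphenyl member and a methoxymethyl group in the methoxymethyl member. The rest of the two structures is drawn alike. In each reactant, N8 is double-bonded to C7, and C7 also carries a methyl group and O2. O2 is bonded to C4, the carbonyl carbon of an acetyl group, which makes each reactant an imidate with an acetyl group on its oxygen. C7 stands between O2 and N8. In both reactions, N8-C4 forms and O2-C4 breaks in the same step, while C7-O2 rises to a double bond and C7-N8 drops to a single bond. The carbonyl oxygen and methyl group on C4 stay attached as drawn. The changed group sits directly on N8, an atom that gains a bond. In the 4-methoxyphenyl member, N8 is bonded to a carbon of a benzene ring, with the methoxy group para to N8. In the methoxymethyl member, N8 is bonded to a methylene carbon that bears the methoxy oxygen. Each product is an imide, a diacetamide: N8 carries the changed group and two acetyl groups, one built on C7 and O2, the other on C4.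

Two barriers that lie 1.0 kcal/mol or less apart count as too close to call; the geometries come from B3LYP-D3(BJ)/def2-SVP for both levels; both members' barriers are counted from the reactant at its lowest located minimum; the barriers are given in electronic energy, in the gas phase.

At B3LYP/def2-SVP one finds a barrier of 18.2 kcal/mol for the 4-methoxyphenyl member and of 16.7 kcal/mol for the methoxymethyl member: the two lie 1.5 kcal/mol apart, and the methoxymethyl member has the lower barrier.

For the 4-methoxyphenyl member the barrier at B3LYP-D3(BJ)/def2-SVP is 17.3 kcal/mol, for the methoxymethyl member it is 16.4 kcal/mol; with 0.9 kcal/mol between the two, the barriers are too close to call.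

The change from B3LYP/def2-SVP to B3LYP-D3(BJ)/def2-SVP moves the 4-methoxyphenyl member's barrier by -0.9 kcal/mol and the methoxymethyl member's by -0.3 kcal/mol; the methoxymethyl member's barrier less the 4-methoxyphenyl member's makes a gap of -1.5 kcal/mol before the change and of -0.9 kcal/mol after, a move of 0.6 kcal/mol.

Over 136 counted pairs, made of 109 reactions of this class, 1.3 kcal/mol is the median size of a barrier's move and 0.6 kcal/mol that of a gap's; eight of ten gaps move by 1.4 kcal/mol or less; of the 92 pairs whose gap is called at B3LYP/def2-SVP, the order at B3LYP-D3(BJ)/def2-SVP is the same in 67, the reverse in none and too close to call in 25; the count takes in this pair too.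

Turning to a further pair of the class, the estimate of the gap at B3LYP-D3(BJ)/def2-SVP is the gap at B3LYP/def2-SVP, to within 1.4 kcal/mol in eight cases of ten; against a gap's 0.6 kcal/mol, a barrier's own median move is 1.3 kcal/mol: twice as much or more; how true either level is lies outside these numbers.

For this pair the gap's move is 0.6 kcal/mol: within the 1.4 kcal/mol that covers eight cases of ten; the order of the two is called at B3LYP/def2-SVP and too close to call at B3LYP-D3(BJ)/def2-SVP.

How often such an estimate holds was counted on some computed cases of the class; for further cases it may hold less often.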